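Look with me at the dipole, `O=C1CC[N+:7](=[CH2:4])[N-:9]1`. C4 is a methylene end, doubly bonded to the ring nitrogen N7, and N7 carries the formal positive charge. N9 carries the formal negative charge and sits directly next to the ring carbonyl group. Now the partner, `CCC[CH:8]=[CH2:3]`. C3 is a bare methylene end, while C8 bears the propyl group.

Which bonds can you make? There are two pairings. One, `O=C1CC[N+:7](=[CH2:4])[N-:9]1.CCC[CH:8]=[CH2:3]>>CCC[C@H:8]1[CH2:4][N:7]2CCC(=O)[N:9]2[CH2:3]1`, joins C4 to C8 and N9 to C3, and it puts the substituted carbon at carbon. The other, `O=C1CC[N+:7](=[CH2:4])[N-:9]1.CCC[CH:8]=[CH2:3]>>CCC[C@H:8]1[N:9]2C(=O)CC[N:7]2[CH2:4][CH2:3]1`, joins C4 to C3 and N9 to C8, and it puts the substituted carbon at nitrogen. Two bonds form in either pairing. Whichever you take, C4-N7 drops to a single bond and so does C3-C8. Each pairing then goes by two names, endo and exo, and that leaves you four paths to follow.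

What would you guess from the structures alone? The forecaster reasoned that the filled orbital of the alkene would meet an empty orbital of the dipole concentrated on C4. It reasoned that the propyl group would give that filled orbital its larger lobe on C3. The forecaster expected that matching the large lobes would put C4 onto C3. It also expected that both paths with the substituted carbon at carbon would lie above both paths with it at nitrogen. The forecaster reasoned that the endo approach would gain nothing electronically from a propyl group. It expected that the exo path would lie below the endo path in each pairing.

Now the energies. The setting, unless another is named: electronic energy, ωB97M-V/def2-TZVP//B3LYP-D3(BJ)/def2-SVP, the gas phase, with a barrier measured from the separated molecules. As to the four barriers, the blind forecast that the barriers would rise in the order the exo substituted carbon at nitrogen path, the endo substituted carbon at nitrogen path, the exo substituted carbon at carbon path and the endo substituted carbon at carbon path holds as far as the calculation tells them apart: in rising order of the barrier in electronic energy above the separated molecules at ωB97M-V/def2-TZVP//B3LYP-D3(BJ)/def2-SVP in the gas phase: the exo substituted carbon at nitrogen path, 7.9 kcal/mol; the endo substituted carbon at nitrogen path, 9.5 kcal/mol; the exo substituted carbon at carbon path, 10.9 kcal/mol, and the endo substituted carbon at carbon path, 11.9 kcal/mol, about the same.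

What do these paths look like at their saddle points? By bond order is meant the Wiberg bond order in the IAO basis, by charge the IAO charge, at B3LYP-D3(BJ)/def2-SVP. Start with the carbon pairing, where the optimised structure has lengths of 2.15 Å for C4-C8 and 2.25 Å for N9-C3 at the transition state of the endo substituted carbon at carbon path. Its exo partner comes with lengths of 2.16 Å for C4-C8 and 2.27 Å for N9-C3 at the transition state of the exo substituted carbon at carbon path. Turn to the nitrogen pairing and you meet lengths of 2.13 Å for C4-C3 and 2.36 Å for N9-C8 at the transition state of the endo substituted carbon at nitrogen path. Its exo partner has lengths of 2.18 Å for C4-C3 and 2.31 Å for N9-C8 at the transition state of the exo substituted carbon at nitrogen path.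

How far have the new bonds come? The transition state is early in all four paths.

Next, look at the charges on C3 and C8, the two alkene carbons. The exo saddle point of the carbon pairing carries -0.24 e on C3 at the transition state of the exo substituted carbon at carbon path and -0.16 e on C8. Its counterpart in the nitrogen pairing carries -0.32 e on C3 at the transition state of the exo substituted carbon at nitrogen path and -0.07 e on C8.

And what separates the two names within the nitrogen pairing? In the calculation, the exo substituted carbon at nitrogen path is favoured over the endo substituted carbon at nitrogen path, of the paths computed. Put as a gap, the barrier in electronic energy above the separated molecules at ωB97M-V/def2-TZVP//B3LYP-D3(BJ)/def2-SVP in the gas phase of the endo substituted carbon at nitrogen path lies 1.6 kcal/mol above that of the exo substituted carbon at nitrogen path.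

Now look at the far side of each path, the products. Set side by side, they come out in rising order of the reaction energy in electronic energy between the separate, relaxed molecules of the two sides at ωB97M-V/def2-TZVP//B3LYP-D3(BJ)/def2-SVP in the gas phase: the endo substituted carbon at nitrogen path, -46.9 kcal/mol, and the exo substituted carbon at nitrogen path, -46.9 kcal/mol, about the same; the endo substituted carbon at carbon path, -45.2 kcal/mol, and the exo substituted carbon at carbon path, -45.2 kcal/mol, about the same.

Does the reaction energy go along with the barrier here?

Among the four paths, in every pair that differs in both, the lower barrier in electronic energy above the separated molecules at ωB97M-V/def2-TZVP//B3LYP-D3(BJ)/def2-SVP in the gas phase goes with the lower reaction energy between the separate, relaxed molecules of the two sides; in one further pair the barrier differs though the reaction energy does not.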